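`CC(C)/[C:9](C)=[S+:8]/[O-:7].FC(F)(F)[C:6]#[C:1]C(F)(F)F`

The ring to keep in mind: five reacting atoms at the saddle point, C9, S8, O7, C1 and C6, in the reaction `CC(C)/[C:9](C)=[S+:8]/[O-:7].FC(F)(F)[C:6]#[C:1]C(F)(F)F>>CC(C)[C@:9]1(C)[S:8][O:7][C:1](C(F)(F)F)=[C:6]1C(F)(F)F`.

Take the partners one at a time. The sulfine `C/[C:9](=[S+:8]\[O-:7])C(C)C` has a methyl group and an isopropyl group on C9, a double bond from C9 to S8, and a single bond from S8 to O7. Formal charges as drawn: plus on S8, minus on O7. That makes a chain of three atoms, C9, S8, O7, and its two ends, C9 and O7, are the atoms open to new bonds. The alkyne `FC(F)(F)[C:6]#[C:1]C(F)(F)F` has C6 and C1 joined by a triple bond, with one trifluoromethyl group on each. Its two carbons are equivalent as drawn, so the labels only tell us which end goes where.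

Which bonds close the ring? C9-C6 forms and O7-C1 forms, two new bonds in the same step. The product is `CC(C)[C@:9]1(C)[S:8][O:7][C:1](C(F)(F)F)=[C:6]1C(F)(F)F`. Walk round its ring: C9 to S8, S8 to O7, O7 to C1, C1 to C6, and C6 back to C9.

Now do the bookkeeping atom by atom. C9-S8 drops to a single bond, which leaves sulfur with two single bonds, one to C9 and one to O7, and no formal charge. C6-C1 drops to a double bond, and each of these carbons keeps its trifluoromethyl group. S8-O7 stands as a single line in both drawings. The drawn product carries no formal charges at all. C9 ends up with four single bonds to four different neighbours, the methyl group, the isopropyl group, S8 and C6, so it is a stereocentre, and the product is drawn with one configuration there.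

No structure was relaxed in a solvent: each number there rests on single points at the gas-phase geometries and is set against the gas phase; energies are electronic, at B3LYP-D3(BJ)/def2-SVP, the barrier counted from the complex of the two partners; 0.5 kcal/mol or less counts as about the same.

For this ring closure the calculation gives a barrier of 14.5 kcal/mol in the gas phase.

Acetonitrile raises the barrier by 0.3 kcal/mol in the conductor-like model and lowers it by 0.1 kcal/mol in SMD: both count as about the same as in the gas phase.

Toluene raises the barrier by 0.2 kcal/mol in the conductor-like model and leaves it unchanged to the tenth of a kcal/mol in SMD: both count as about the same as in the gas phase.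

Acetonitrile and toluene leave the barrier about where the other does, 0.1 kcal/mol apart, both in the conductor-like model.

Charges are IAO charges.

The labelled atoms are C9, S8 and O7 of the sulfine and C1 and C6 of the alkyne: at them C9-C6 and O7-C1 form, C9-S8 drops to a single bond and C6-C1 drops to a double bond.

Signs aside, the labelled atoms bear 0.29 e less charge at the transition state than at the reactant end of the path.

Take 100 steps computed alike whose labelled atoms bear over 0.10 e less charge, signs aside, at the transition state: acetonitrile in the conductor-like model lowers the barrier in 31 of them, leaves it about the same in 35 and raises it in 34; this step is among the 35 with about the same barrier; in SMD acetonitrile leaves this step's barrier about the same.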